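`C=C/[CH:7]=[C:8](CC)\[CH:3]=[CH:2]/[CH3:1]>>C=C[CH2:7]/[C:8](CC)=[CH:3]\[CH:2]=[CH2:1]`

`C=C/[CH:7]=[C:8](c1c(F)c(F)c(F)c(F)c1F)\[CH:3]=[CH:2]/[CH3:1]>>C=C[CH2:7]/[C:8](c1c(F)c(F)c(F)c(F)c1F)=[CH:3]\[CH:2]=[CH2:1]`

The two reactions drawn here belong to one class: read from left to right, each is a [1,5]-sigmatropic hydrogen shift.

One swap separates the two drawings, and it is the group on C8: an ethyl group in the ethyl member, a pentafluorophenyl group in the pentafluorophenyl member. Everything else in the two molecules is identical. Each reactant is an open-chain conjugated triene with a seven-carbon backbone. Walking along it: a terminal vinyl group sits on C7, C7 is double-bonded to C8, C8 is singly bonded to C3, C3 is double-bonded to C2, and C2 carries the methyl carbon C1, which holds H1. Note to self: the reacting span is C1, C2, C3, C8, C7, five carbons, and H1 starts at one end of it and finishes at the other. In both members, H1-C7 forms and H1-C1 breaks. Along the span, C1-C2 rises to a double bond, C2-C3 drops to a single bond, C3-C8 rises to a double bond, and C8-C7 drops to a single bond. The changed group sits inside the span: C8 makes and breaks no bond to hydrogen, but it is directly bonded to C7, the atom that takes up H1, and lies three bonds from C1. Each product has a diene running C1, C2, C3, C8, with the group on C8, and C7 is now a methylene carbon linking C8 to the vinyl group.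

Gaps of 1.0 kcal/mol or less are left uncalled; all barriers here are electronic energies in the gas phase; the energies at both levels rest on the geometries optimised at B3LYP-D3(BJ)/def2-SVP; the two barriers have one kind of zero: the reactant at its lowest located minimum.

The barriers at B3LYP-D3(BJ)/def2-SVP are 37.6 kcal/mol for the ethyl member and 39.0 kcal/mol for the pentafluorophenyl member; the gap is 1.4 kcal/mol, and the lower barrier is the ethyl member's.

The ethyl member comes to a barrier of 39.2 kcal/mol at B3LYP-D3(BJ)/def2-TZVP, the pentafluorophenyl member to one of 40.3 kcal/mol; the ethyl member's is the lower by 1.1 kcal/mol.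

From B3LYP-D3(BJ)/def2-SVP to B3LYP-D3(BJ)/def2-TZVP the ethyl member's barrier moves by +1.6 kcal/mol and the pentafluorophenyl member's by +1.3 kcal/mol; with its sign, as the pentafluorophenyl member's barrier less the ethyl member's, the gap reads +1.4 kcal/mol and then +1.1 kcal/mol: a move of 0.3 kcal/mol.

With 146 pairs of 105 reactions of this class counted, the sizes of the moves have these medians: 1.5 kcal/mol for a barrier, 0.2 kcal/mol for a gap; for eight of ten gaps the move is 0.4 kcal/mol or less; of the 58 pairs whose gap is called at B3LYP-D3(BJ)/def2-SVP, the order is kept at B3LYP-D3(BJ)/def2-TZVP by 51, turned round by none and too close to call for 7; this pair is among those counted.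

When a further pair of the class is taken up, what the gap is at B3LYP-D3(BJ)/def2-SVP serves as the estimate at B3LYP-D3(BJ)/def2-TZVP, and 0.4 kcal/mol is what eight of ten keep within; against a gap's 0.2 kcal/mol, a barrier's own median move is 1.5 kcal/mol: twice as much or more; the 0.4 kcal/mol comes from the spread of the gaps' moves and holds nothing of the error of either level.

With 0.3 kcal/mol, the move of this pair's gap lies within the 0.4 kcal/mol that eight of ten keep; the order of the two holds, with the ethyl member the lower at B3LYP-D3(BJ)/def2-SVP as at B3LYP-D3(BJ)/def2-TZVP.

How often such an estimate holds was counted on some computed cases of the class; for further cases it may hold less often.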